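`C=C[C:2]#[N+:3][O-:8].[CH2:7]=[S:1]>>C=C[C:2]1=[N:3][O:8][CH2:7][S:1]1`

`C=C[C:2]#[N+:3][O-:8].C[CH:7]=[S:1]>>C=C[C:2]1=[N:3][O:8][C@@H:7](C)[S:1]1`

The two reactions shown share their class: either one, taken from left to right as drawn, is a 1,3-dipolar cycloaddition of a nitrile oxide to a thiocarbonyl group.

Single change between the two: a hydrogen on C7 in the hydrogen member, a methyl group on C7 in the methyl member. Left-hand side, both reactions: two molecules. One is the nitrile oxide, with a vinyl group on C2, a triple bond C2-N3, a positive formal charge on N3 and a negative one on O8. The other is the thiocarbonyl compound, with a double bond S1-C7. Right-hand side: one molecule, a five-membered ring of S1, C2, N3, O8 and C7. New there: C2-S1 and O8-C7. No drawn bond is gone outright, but C2-N3 drops to a double bond, S1-C7 drops to a single bond, and the formal charges on N3 and O8 are gone. On the left C7 is the thiocarbonyl carbon, on the right the ring carbon between O8 and S1, so on either side the changed group stands directly on an atom whose bonds change.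

Reactants and products keep their gas-phase structures, and the solvent model is applied to these in a single-point calculation; the reaction energies compared are electronic ones, from the single level B3LYP-D3(BJ)/def2-SVP; for both members the reaction energy is taken between the separate, relaxed molecules of the two sides, right-hand side less left-hand side; lower means further towards the negative; at 1.0 kcal/mol or less apart, two reaction energies are too close to call.

In the gas phase the reaction energy of the hydrogen member is -43.7 kcal/mol and that of the methyl member -42.4 kcal/mol, so that the hydrogen member lies 1.3 kcal/mol lower.

The hydrogen member's reaction energy in a conductor-like polarizable continuum model of toluene amounts to -43.3 kcal/mol, the methyl member's to -41.6 kcal/mol: a difference of 1.7 kcal/mol, and the hydrogen member lies lower.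

Run the methyl member's reaction forwards and the hydrogen member's backwards, on paper: the energy of that exchange is the methyl member's reaction energy less the hydrogen member's.

From the gas phase to the conductor-like model of toluene, +0.4 kcal/mol is the shift of the hydrogen member's reaction energy and +0.8 kcal/mol that of the methyl member's; with its sign, the difference is +1.3 kcal/mol before and +1.7 kcal/mol after the change, 0.4 kcal/mol apart.

For this class the count runs over 83 pairs, which draw on 59 reactions: one reaction energy shifts by 1.0 kcal/mol and a pair's difference by 0.1 kcal/mol (median sizes); in eight pairs out of ten the difference changes by 0.5 kcal/mol at most; for the 55 pairs that can be ranked in the gas phase, the ranking in the conductor-like model of toluene is the same in 53, reversed in none and too close to call in 2; this pair is one of the pairs counted for the class.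

If a pair is a new one of this class, carry the difference in the gas phase over unchanged; eight times out of ten the difference in the conductor-like model of toluene lies within 0.5 kcal/mol of that; the ranking is kept in 53 of 55 ranked pairs; one reaction energy alone shifts by 1.0 kcal/mol in the median, at least double the 0.1 kcal/mol of a difference; the accuracy of the continuum model is not what these counts test.

This pair's own difference changes by 0.4 kcal/mol between the two settings, within the rule's 0.5 kcal/mol; in the gas phase as in the conductor-like model of toluene, the lower reaction energy belongs to the hydrogen member.

How often such an estimate holds was counted on some computed cases of the class; for further cases it may hold less often.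

On the same geometries the more reliable ωB97M-V/def2-TZVP gives gas-phase reaction energies of -51.1 kcal/mol for the hydrogen member and -49.8 kcal/mol for the methyl member.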